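`CO[C:8](=[O:1])[N:3](C)[SiH3:2]`

Right, let us read the board together. N3 carries a methyl group, a silyl group and the carbon C8, and C8 carries a methoxy group and the doubly bonded oxygen O1. We write the step as drawn: `CO[C:8](=[O:1])[N:3](C)[SiH3:2]>>CO/[C:8]([O:1][SiH3:2])=[N:3]\C`. On the right-hand side, the silyl group stands on O1, and the methoxy and methyl groups remain where they were.

As drawn, from left to right, this step is a 1,3-shift of a silyl group from nitrogen to oxygen. The new bond is Si2-O1, and Si2-N3 is lost. N3-C8 rises to a double bond, and C8-O1 drops to a single bond.

We take the saddle point and the minima on both sides as optimised at B3LYP-D3(BJ)/def2-SVP, and every other level is a single point on those geometries. How high is the barrier at the geometry's own level? What does each other level give for this same saddle point? And how far does each number lie from the first one?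

Energies are given in electronic energy at B3LYP-D3(BJ)/def2-SVP in the gas phase, unless something else is named, and a barrier is counted from the reactant at its lowest located minimum. For the geometry's own level, the calculation arrives at a barrier of 20.3 kcal/mol in electronic energy above the reactant at its lowest located minimum at B3LYP-D3(BJ)/def2-SVP in the gas phase. The first single point gives a barrier of 19.3 kcal/mol in electronic energy above the reactant at its lowest located minimum at B3LYP/def2-SVP//B3LYP-D3(BJ)/def2-SVP in the gas phase. A second functional brings us to a barrier of 19.1 kcal/mol in electronic energy above the reactant at its lowest located minimum at M06-2X/6-31G(d)//B3LYP-D3(BJ)/def2-SVP in the gas phase. That same functional with its other basis set comes to a barrier of 22.5 kcal/mol in electronic energy above the reactant at its lowest located minimum at M06-2X/6-311+G(d,p)//B3LYP-D3(BJ)/def2-SVP in the gas phase.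

What separates the two ends of the step? The geometry's own level has a 13.7 kcal/mol reaction energy in electronic energy between the separate, relaxed molecules of the two sides at B3LYP-D3(BJ)/def2-SVP in the gas phase. The first single point has a 12.6 kcal/mol reaction energy in electronic energy between the separate, relaxed molecules of the two sides at B3LYP/def2-SVP//B3LYP-D3(BJ)/def2-SVP in the gas phase. Next we write down a 12.1 kcal/mol reaction energy in electronic energy between the separate, relaxed molecules of the two sides at M06-2X/6-31G(d)//B3LYP-D3(BJ)/def2-SVP in the gas phase. The last entry on the board is a 14.0 kcal/mol reaction energy in electronic energy between the separate, relaxed molecules of the two sides at M06-2X/6-311+G(d,p)//B3LYP-D3(BJ)/def2-SVP in the gas phase.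

Now we return to the barrier and take the levels in the same order. To begin, in electronic energy in the gas phase, the change from B3LYP-D3(BJ)/def2-SVP to B3LYP/def2-SVP//B3LYP-D3(BJ)/def2-SVP moves the barrier, counted from the reactant at its lowest located minimum, by 1.0 kcal/mol, which counts as about the same. With the second functional, in electronic energy in the gas phase, the change from B3LYP-D3(BJ)/def2-SVP to M06-2X/6-31G(d)//B3LYP-D3(BJ)/def2-SVP lowers the barrier, counted from the reactant at its lowest located minimum, by 1.3 kcal/mol. And with its other basis set, in electronic energy in the gas phase, the change from B3LYP-D3(BJ)/def2-SVP to M06-2X/6-311+G(d,p)//B3LYP-D3(BJ)/def2-SVP raises the barrier, counted from the reactant at its lowest located minimum, by 2.1 kcal/mol.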